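Here is what stands on the board this morning: `[CH2:9]=[CH2:2].C[NH:7][N:10]([OH:3])[NH:1]C>>C[NH:1][N:10]=[O:3].C[NH:7][CH2:2][CH3:9]`. The forecaster pictured a pericyclic group transfer across a six-membered ring of atoms.

Let us read the drawing slowly. On the left of the arrow, N10 carries three neighbours: O3 with its hydrogen H3, and the two methylamino arms through N1 and N7. On the right of the arrow, N10 keeps N1 and O3, while N7 has moved onto C2 and H3 onto C9. Two bonds form, C9-H3 and C2-N7, and two break, H3-O3 and N7-N10.

The forecaster reasoned that the N7-N10 bond was weak and that its loss would be paid for by a strong nitrogen-oxygen double bond. The forecaster judged ethylene to be unactivated. The barrier should then be mostly the cost of distorting ethylene and stretching the strong H3-O3 bond before the stabilizing bonds have formed. The forecaster guessed a figure for the barrier from that cost. It reasoned that C9-H3 would still be stretched beyond a normal length for that bond and that N7-N10 would already be considerably stretched. It guessed one length for each of these two bonds. It concluded that the transition state would look central.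

Now we turn to the calculation, and we begin by naming the players. Partner A is `C[NH:7][N:10]([OH:3])[NH:1]C`, which bears N1, O3, H3, N7 and N10, and partner B is `[CH2:9]=[CH2:2]`, which bears C2 and C9. The path runs in one stage, through a saddle point with a single imaginary frequency of 951i cm-1. What moves in that mode? Of the stretching of the four forming and breaking bonds in the imaginary mode, C9-H3 makes up 54%, and of the stretching of the four forming and breaking bonds in the imaginary mode, H3-O3 makes up 41%. For the two bonds to N7, of the stretching of the four forming and breaking bonds in the imaginary mode, C2-N7 makes up 4%, and of the stretching of the four forming and breaking bonds in the imaginary mode, N7-N10 makes up 1%.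

Let us walk around the ring, bond by bond. For the hydrogen arriving on C9, the computed path has C9-H3 measuring 1.10 Å at the product end of the path and C9-H3 measuring 1.50 Å at the transition state. The forecast of 1.45 Å for C9-H3 came out 0.05 Å too short, which counts as a hit. The same hydrogen departs from O3, and here we find H3-O3 measuring 0.97 Å at the reactant end of the path and H3-O3 measuring 1.15 Å at the transition state. The new bond to nitrogen comes next, with C2-N7 measuring 1.47 Å at the product end of the path and C2-N7 measuring 1.80 Å at the transition state. Then we reach the bond between the two nitrogens, where the path has N7-N10 measuring 1.41 Å at the reactant end of the path and N7-N10 measuring 1.49 Å at the transition state. The forecast of 1.85 Å for N7-N10 came out 0.36 Å too long.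

Lengths alone leave us short of a common scale, so we need one convention now: the charges are IAO charges and the bond orders are of Wiberg's kind, in the IAO basis, at B3LYP-D3(BJ)/def2-SVP. The bond order of C2-N7 at the transition state, 0.59, is larger than that of C9-H3, 0.37, and the bond order of N7-N10 at the transition state, 0.91, is larger than that of H3-O3, 0.50. Among the remaining bonds we find C2-C9 with a bond order of 1.31 at the transition state, N10-O3 with a bond order of 1.04 and N1-N10 with a bond order of 1.03. On the forming side, C9-H3 has made 38% of its change in bond order, and C2-N7 has made 58% of its change in bond order. On the breaking side, H3-O3 has made 40% of its change in bond order, and N7-N10 has made 11% of its change in bond order. The four forming and breaking bonds have made 37% of their change in bond order on average. The blind forecast that the transition state would be central does not hold: the saddle point is early. As for the sequence, along the path H3-O3 and C9-H3 change together, and along the path N7-N10 lags behind C9-H3.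

What does the charge do meanwhile? At one carbon of partner B we find C9 with a charge of -0.28 e at the reactant end of the path and C9 with a charge of -0.55 e at the transition state. At the other carbon we find C2 with a charge of -0.28 e at the reactant end of the path and C2 with a charge of -0.11 e at the transition state. The nitrogen end of the new bond has N7 with a charge of -0.30 e at the reactant end of the path and N7 with a charge of -0.10 e at the transition state. For the two molecules as wholes, partner A has given up 0.18 e of charge at the transition state, and partner B has taken up 0.18 e of charge at the transition state.

That brings us to energies, and we fix the convention on the board. Energies are given in electronic energy at ωB97M-V/def2-TZVP//B3LYP-D3(BJ)/def2-SVP in the gas phase, unless something else is named, and a barrier is counted from the separated molecules. Partner A has the HOMO of partner A at -6.0 eV at B3LYP-D3(BJ)/def2-SVP, and partner B has the LUMO of partner B at 0.1 eV at B3LYP-D3(BJ)/def2-SVP. The gap from the HOMO of partner A to the LUMO of partner B at B3LYP-D3(BJ)/def2-SVP, 6.1 eV, is smaller than the gap from the HOMO of partner B to the LUMO of partner A at B3LYP-D3(BJ)/def2-SVP, 8.9 eV.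

Each molecule must also change shape to reach the saddle point. The electronic distortion energy of partner B at B3LYP-D3(BJ)/def2-SVP in the gas phase, 21.8 kcal/mol, is smaller than that of partner A, 23.9 kcal/mol. Once bent into those shapes, the two meet with an electronic interaction energy of -15.3 kcal/mol between the two distorted partners at the transition state at B3LYP-D3(BJ)/def2-SVP in the gas phase. The 23.9 kcal/mol of electronic energy to distort partner A, the 21.8 kcal/mol of electronic energy to distort partner B and the electronic interaction energy of -15.3 kcal/mol between them add up to the barrier of 30.4 kcal/mol in electronic energy above the separated molecules at B3LYP-D3(BJ)/def2-SVP in the gas phase.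

Across the whole step, from one side of the arrow to the other, the calculation arrives at a reaction energy of -37.6 kcal/mol in electronic energy between the separate, relaxed molecules of the two sides at ωB97M-V/def2-TZVP//B3LYP-D3(BJ)/def2-SVP in the gas phase. How high is the barrier across the three levels? The barrier in electronic energy above the separated molecules in the gas phase, always with the saddle point and the minima on both sides as optimised at B3LYP-D3(BJ)/def2-SVP, comes to 30.4 kcal/mol at B3LYP-D3(BJ)/def2-SVP, 36.8 kcal/mol at M06-2X/def2-TZVP and 37.6 kcal/mol at ωB97M-V/def2-TZVP. The blind forecast of 35.0 kcal/mol for the barrier in electronic energy above the separated molecules at ωB97M-V/def2-TZVP//B3LYP-D3(BJ)/def2-SVP in the gas phase came out 2.6 kcal/mol too low.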